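Which bonds, named by their labelled atoms, have to be made and broken in `CCC[C:9]#[N+:6][N-:8][C:5](OC)=[O:1]>>CCC[c:9]1[n:6][n:8][c:5](OC)[o:1]1`?

The step drawn here, read from left to right, is a ring closure of an N-acyl nitrile imine to a 1,3,4-oxadiazole. The ring closes through the carbonyl oxygen of the alkoxycarbonyl group on nitrogen, not through that group's alkoxy oxygen.

What is made? One new bond forms: C9-O1, which joins the carbon of the triple bond to the carbonyl oxygen. What is broken? No bond is drawn as broken, and the other changes in the drawing are changes of bond order.

What sits at the reacting atoms in the reactant? The reactant is an open chain. C9 carries a propyl chain and is triply bonded to N6, which bears a formal positive charge. N8, the neighbour of N6, bears a formal negative charge and is singly bonded to C5. C5 carries the methoxy group and is doubly bonded to O1.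

What do these bonds become? C5-O1 drops to a single bond. N8-C5 rises to a double bond. C9-N6 drops from a triple to a double bond.

What is the product? It carries no formal charges, and its five-membered ring consists of C9, N6, N8, C5 and O1.

The zero of every barrier is the reactant at its lowest located minimum; barriers are told in electronic energy, at B3LYP-D3(BJ)/def2-SVP; the structures are the gas-phase ones throughout, and a solvent model is laid on them in single-point calculations. The barrier of this step is 12.2 kcal/mol in the gas phase, 13.2 kcal/mol in a conductor-like polarizable continuum model of acetonitrile, and the shift is +1.0 kcal/mol. Taking the 134 counted steps of the class together, a median shift of +1.5 kcal/mol is found, and a span of +0.6 kcal/mol to +1.9 kcal/mol for eight of ten; this step, itself counted, lies within that span. With a further step of the class in view, the barrier in the conductor-like model of acetonitrile is estimated as the one in the gas phase plus 1.5 kcal/mol, plus or minus 0.9 kcal/mol (so far does the span reach from its median); the margin is on the shift alone, not on how true the continuum model is; with 0.9 kcal/mol of margin on 1.5 kcal/mol, eight cases of ten share the sign of the shift, while its size runs from +0.6 kcal/mol to +1.9 kcal/mol. Worked through for this step, 12.2 kcal/mol plus 1.5 kcal/mol equals 13.7 kcal/mol, and the calculation in the conductor-like model of acetonitrile has 13.2 kcal/mol; the gap, 0.5 kcal/mol, lies inside the margin; with nothing added the gap would be 1.0 kcal/mol.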